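`CN[C:7](C)([N:2]=[CH2:5])[CH:3]=O`

Four groups sit on C7 in the step drawn as `CN[C:7](C)([N:2]=[CH2:5])[CH:3]=O>>CN/[C:7](C)=[N:2]/[CH2:5][CH:3]=O`: a methyl group, a methylamino group, the formyl group through its carbon C3, and the nitrogen N2. What is called its class here: steps of two public data sets, computed anew, whose bonds form, break and change in order between the same elements and in the same pattern as this one's. N2 carries a double bond to C5, a terminal methylene carbon with two hydrogens, and N2 itself bears no hydrogen. C3 bears one hydrogen and a double bond to oxygen, and that carbon-oxygen double bond is drawn the same on both sides of the arrow. C7 bears no hydrogen: its four bonds go to the methyl carbon, the amino nitrogen, N2 and C3. The amino nitrogen bears one hydrogen and a methyl group, and it stands outside the reacting atoms, as does the methyl group on C7. The reacting atoms are C7, N2, C5 and C3, linked in the reactant as a chain that runs from C3 through C7 and N2 to C5, with the two ends of that chain unbonded. In the step, C5-C3 forms and C7-C3 breaks. C7-N2 rises to a double bond, and C5-N2 drops to a single bond. Every hydrogen stays on the atom that holds it in the reactant. At the saddle point the reacting atoms form a ring of four atoms. The product is an amidine: C7 now bears the methyl group, the methylamino group and a double bond to N2, and C5, still a methylene carbon, stands between N2 and the formyl carbon C3. Barriers from the minimum at the reactant end of the path, in electronic energy, in the gas phase, on geometries optimised at B3LYP-D3(BJ)/def2-SVP. 63.8 kcal/mol at M06-2X/def2-TZVP, 65.9 kcal/mol at ωB97M-V/def2-TZVP: this step's barrier moves by +2.1 kcal/mol between the two. The 135 steps of its class computed alike show +0.7 kcal/mol in the median for that change, eight of ten between -1.7 kcal/mol and +2.5 kcal/mol: this step lies inside that span. Add the class's median to a barrier at M06-2X/def2-TZVP: in eight of ten or more of these steps the sum lay within 2.4 kcal/mol of the barrier at ωB97M-V/def2-TZVP; on a next step of the class allow for as much. On this step itself 63.8 kcal/mol with the median added gives 64.5 kcal/mol, 1.4 kcal/mol from the 65.9 kcal/mol at ωB97M-V/def2-TZVP: within that allowance; without the median added the miss is 2.1 kcal/mol; this step is itself among the 135 steps counted.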